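`CC(=O)[N-:3][N+:7](C)=[CH2:9].CC(=O)N[CH:4]=[CH2:1]`

The bonds that have to be made are C9-C4 and N3-C1, as the labels across `CC(=O)[N-:3][N+:7](C)=[CH2:9].CC(=O)N[CH:4]=[CH2:1]>>CC(=O)N[C@H:4]1[CH2:9][N:7](C)[N:3](C(C)=O)[CH2:1]1` show. As drawn, from left to right, this step is a 1,3-dipolar cycloaddition of an azomethine imine to an alkene.

Of the bonds already present, C9-N7 drops to a single bond and C4-C1 drops to a single bond, and no bond breaks outright. The azomethine imine is `[CH2:9]=[N+:7](C)[N-:3]C(C)=O`. Its reacting chain runs from C9 through N7 to N3. C9 is a methylene end, doubly bonded to N7. N7 carries the formal positive charge and a methyl group. N3 carries the formal negative charge and an acetyl group, and that acetyl group stands outside the list of bonds that change.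

The alkene is `[CH2:1]=[CH:4]NC(C)=O`, an acetamide whose nitrogen bears a vinyl group. C4 is the vinyl carbon attached to the amide nitrogen and carries one hydrogen. C1 is the methylene end of the same vinyl group and carries two hydrogens. The labels pair the ends of the two molecules in one way: the methylene end of the azomethine imine, C9, bonds to the substituted alkene carbon, C4, and the acylated nitrogen, N3, bonds to the unsubstituted alkene carbon, C1. The transition state of this step has the endo shape.

New in the product, `CC(=O)N[C@H:4]1[CH2:9][N:7](C)[N:3](C(C)=O)[CH2:1]1`, is a five-membered ring of three carbons and two adjacent nitrogens. Both formal charges are gone, and C4 is now a stereocentre that bears the acetamido group.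

Geometries from B3LYP-D3(BJ)/def2-SVP; on them electronic energies in the gas phase, barriers from the separated molecules.

This step's barrier is 13.5 kcal/mol at M06-2X/def2-TZVP and 13.2 kcal/mol at ωB97M-V/def2-TZVP: it moves by -0.3 kcal/mol.

Among the 95 steps of its class computed alike the median move is -0.2 kcal/mol; between -0.7 kcal/mol and +0.1 kcal/mol lie eight of ten: this step lies inside that span.

Between M06-2X/def2-TZVP and ωB97M-V/def2-TZVP the class's median move is small, -0.2 kcal/mol: on a next step of this class computed alike it is the allowance that counts: 0.5 kcal/mol around the barrier at M06-2X/def2-TZVP with the median added, as in eight of ten or more of these steps.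

This step's own sum, 13.3 kcal/mol, misses its barrier at ωB97M-V/def2-TZVP by 0.1 kcal/mol: within the allowance; with nothing added the two barriers lie 0.3 kcal/mol apart; this step is itself among the 95 steps counted.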